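`Fc1cccc([C:5]([CH2:2][O:1][CH:3]=[CH2:9])=[CH2:7])c1`

One group other than hydrogen sits on the reacting atoms of this ether, and it stands on C5. In `Fc1cccc([C:5]([CH2:2][O:1][CH:3]=[CH2:9])=[CH2:7])c1`, C5 carries a phenyl ring with a fluorine atom in the meta position. The same C5 holds two other carbons: the methylene C7, joined to it by a double bond, and the methylene C2, joined to it by a single bond. C2 is bonded to the ether oxygen O1. On its other side O1 is bonded to C3, a vinyl carbon with one hydrogen, and C3 is joined by a double bond to the methylene end C9. The reacting atoms thus run as a chain: C7, C5, C2, O1, C3, C9. The fluorine stands on the phenyl ring, outside this chain, and C2, C7, C3 and C9 carry hydrogens alone.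

In this step the new bond C9-C7 forms and O1-C2 breaks, so the two ends of the chain are joined and the chain is cut at its middle bond. In the same step C3-O1 rises to a double bond, C2-C5 rises to a double bond, C9-C3 drops to a single bond and C5-C7 drops to a single bond. At the transition state the reacting atoms form a ring of six atoms, and that ring is a boat.

The product `Fc1cccc([C:5](=[CH2:2])[CH2:7][CH2:9][CH:3]=[O:1])c1` is an aldehyde, and its ether linkage is gone. O1 is now the carbonyl oxygen on C3, which keeps its hydrogen. C9 and C7 are neighbouring methylene groups that link C3 to C5. C5 still carries the phenyl ring, with the fluorine still meta, and C2 is now a methylene end doubly bonded to C5.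

This reaction's class has a card, which rests on 54 reactions of our own computing; each is, as drawn, a Claisen-type [3,3]-sigmatropic rearrangement of an allyl vinyl or allyl aryl ether, sulfide or amine, and has a path that joins its two ends; all of them are computed here along the path that passes through a boat-shaped saddle point, and start from a 5-substituted allyl vinyl ether. Energies are electronic energies at ωB97M-V/def2-TZVP//B3LYP-D3(BJ)/def2-SVP in the gas phase; a barrier counts from the minimum at the reactant end of the path. From 33.5 kcal/mol to 37.6 kcal/mol run the middle eight tenths of the card's barriers; the median of all is 35.9 kcal/mol. The card's test on itself: each member is left out in turn and given the median of the others; the mean absolute error is 1.3 kcal/mol, and 83% of the estimates lie within two kcal/mol. The card's estimate for this reaction, made without it, comes to 35.9 kcal/mol. The calculation gives a barrier of 34.6 kcal/mol. Among the card's barriers this one lies inside the span that holds eight of ten. The estimate missed by 1.3 kcal/mol, too high; that is about as large as the card's mean error of 1.3 kcal/mol. At the saddle point, for C9-C7 the card's middle eight tenths run from 2.31 Å to 2.43 Å, the card's estimate is 2.38 Å, the calculated length 2.37 Å; for O1-C2 the card's middle eight tenths run from 1.87 Å to 1.97 Å, the card's estimate is 1.94 Å, the calculated length 1.94 Å. As judged by how far its bonds have changed, the saddle point is central.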